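`Cl[C:2](=[CH2:3])[CH:1]=[O:9].CO[C:7]1=[CH:4]CCCC1`

Six atoms, C3, C2, C1, O9, C7 and C4, make up the ring in which the bonds of this step change: `Cl[C:2](=[CH2:3])[CH:1]=[O:9].CO[C:7]1=[CH:4]CCCC1>>CO[C@:7]12CCCC[C@H:4]1[CH2:3][C:2](Cl)=[CH:1][O:9]2`. On the left stand two molecules. In `[CH2:3]=[C:2](Cl)[CH:1]=[O:9]`, chlorine is attached to C2, which also bears the terminal methylene carbon C3 and the aldehyde carbon C1 with its oxygen O9. In `CO[C:7]1=[CH:4]CCCC1`, a methoxy group is attached to C7, a ring carbon joined by its double bond to C4. On the right stands `CO[C@:7]12CCCC[C@H:4]1[CH2:3][C:2](Cl)=[CH:1][O:9]2`, where C7 carries the methoxy group and O9 at once. Two bonds form: C3-C4 forms, and O9-C7 forms. C3-C2 drops to a single bond, C1-O9 drops to a single bond, C4-C7 drops to a single bond, and C2-C1 rises to a double bond. The step drawn here, read from left to right, is a hetero-Diels-Alder reaction of a heterodiene with an alkene. The group on the reacting carbon of the ring sits under the diene's two inner atoms, and the ring that holds the reacting double bond points away from them.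

How high is the barrier at this saddle point? Does one number answer that, or several? Which figure belongs to which kind of energy, and where does the step end?

Here the level is ωB97M-V/def2-TZVP//B3LYP-D3(BJ)/def2-SVP in the gas phase, energies are told in electronic energy and a barrier is measured from the separated molecules, save where something else is named. The starting figure for this saddle point is a barrier that comes to 15.6 kcal/mol above the separated molecules, in electronic energy at ωB97M-V/def2-TZVP//B3LYP-D3(BJ)/def2-SVP in the gas phase. Zero-point energy enters next, giving a barrier that comes to 17.4 kcal/mol above the separated molecules, in electronic energy with zero-point energy at ωB97M-V/def2-TZVP//B3LYP-D3(BJ)/def2-SVP in the gas phase. For comparison, at B3LYP-D3(BJ)/def2-SVP in the gas phase, electronic energy with zero-point energy in place of electronic energy raises the barrier, counted from the separated molecules, by 1.8 kcal/mol. Enthalpy then brings a barrier that comes to 16.9 kcal/mol above the separated molecules, in enthalpy at ωB97M-V/def2-TZVP//B3LYP-D3(BJ)/def2-SVP in the gas phase.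

The free energy of activation is the difference in Gibbs free energy between the transition state and the separated reactants in their standard state, the quantity that enters the rate constant of transition-state theory. In its harmonic form, the calculation arrives at a barrier that comes to 30.5 kcal/mol above the separated molecules, in free energy (harmonic, 1 atm) at ωB97M-V/def2-TZVP//B3LYP-D3(BJ)/def2-SVP in the gas phase. For comparison, at B3LYP-D3(BJ)/def2-SVP in the gas phase, free energy (harmonic, 1 atm) in place of electronic energy raises the barrier, counted from the separated molecules, by 14.9 kcal/mol. Treating the low modes after Grimme yields a barrier that comes to 31.3 kcal/mol above the separated molecules, in free energy (low modes after Grimme, 1 atm) at ωB97M-V/def2-TZVP//B3LYP-D3(BJ)/def2-SVP in the gas phase. The standard state is the remaining choice, and the harmonic treatment now yields a barrier that comes to 28.6 kcal/mol above the separated molecules, in free energy (harmonic, 1 M) at ωB97M-V/def2-TZVP//B3LYP-D3(BJ)/def2-SVP in the gas phase. With the low modes after Grimme, the figure becomes a barrier that comes to 29.4 kcal/mol above the separated molecules, in free energy (low modes after Grimme, 1 M) at ωB97M-V/def2-TZVP//B3LYP-D3(BJ)/def2-SVP in the gas phase.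

The path ends in a -31.1 kcal/mol reaction energy between the minima at the two ends of the path, in electronic energy at B3LYP-D3(BJ)/def2-SVP in the gas phase. The step closes with a -34.6 kcal/mol reaction energy between the minima at the two ends of the path, in electronic energy at ωB97M-V/def2-TZVP//B3LYP-D3(BJ)/def2-SVP in the gas phase.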